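On seeing the two structures, the forecaster thought of a ring closure in which one molecule hands electron density to the other. Before that reasoning can be retold, the names have to be fixed: partner A is `[CH2-:1]/[N+:8](C)=[CH:6]\C#N`, which bears C1, C6 and N8, and partner B is `[CH2:4]=[C:3](C#N)C#N`, which bears C3 and C4. As drawn, N8 sits between C1 and C6 and carries a methyl group. C1 is a methylene end, and C6 bears one cyano group. In the other molecule C3 bears two cyano groups and C4 is a methylene end. The product `C[N:8]1[CH2:1][CH2:4][C:3](C#N)(C#N)[C@H:6]1C#N` is a five-membered ring, so two new bonds are needed: C6-C3 forms and C1-C4 forms.

The forecaster reasoned that density would flow from the filled frontier orbital of the first molecule into the empty one of the second. It reasoned that the cyano group on C6 would pull charge out of that end, so that the greater nucleophilicity should sit on C1. The forecaster argued that the two cyano groups on C3 would push the weight of the empty orbital onto C4. From this it expected C1-C4 to be the shorter of the two contacts at the saddle point, and it expected C6-C3 to be still very long there. The barrier should be low, the forecaster thought, since both molecules were judged very reactive toward each other. The cyano group on C6 was expected to dampen that reactivity somewhat. For a ring closure that should release much energy, the forecaster expected an early transition state with long forming bonds.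

What has to be known before any of this can be weighed? To begin with, whether the stationary point is a proper saddle point: the optimised structure has a single imaginary frequency of 124i cm-1. Then, how wide are the two gaps there? For the contact between the cyano-bearing carbons, the geometry shows a C6-C3 distance of 2.91 Å at the transition state. The forecast of 2.80 Å for C6-C3 is 0.11 Å shorter than the calculated value and counts as a hit. The contact between the two methylene ends comes next, with a C1-C4 distance of 2.43 Å. On this second distance, the forecast of 2.15 Å for C1-C4 is 0.28 Å shorter than the calculated value.

A distance alone does not say how much bonding there is. What does a bond order mean in this case? To settle the terms, bond orders are Wiberg bond orders in the IAO basis and charges are IAO charges, at B3LYP-D3(BJ)/def2-SVP. With that fixed, the computed structure carries a bond order of 0.08 for C6-C3 at the transition state and a bond order of 0.24 for C1-C4. How do these stand against the whole change that each bond goes through? C6-C3 stands at 4% of its change in bond order, and C1-C4 stands at 13% of its change in bond order. On average the two forming bonds stand at 9% of their change in bond order. As to where the saddle point lies along the path, the blind forecast that the transition state would be early holds: this is an early transition state.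

The orbital question can be asked of the calculation too. Which pairing of filled and empty levels lies closer? Here the gap from the HOMO of partner B to the LUMO of partner A at B3LYP-D3(BJ)/def2-SVP, 7.2 eV, is larger than the gap from the HOMO of partner A to the LUMO of partner B at B3LYP-D3(BJ)/def2-SVP, 2.3 eV.

What remains is the height of the climb, and an energy means nothing until its convention is named. For the energies, what follows is electronic energy at ωB97M-V/def2-TZVP on geometries from B3LYP-D3(BJ)/def2-SVP in the gas phase wherever nothing else is named, with each barrier counted from the complex of the two partners. Where does the path end? The ring closure comes with a reaction energy of -46.8 kcal/mol in electronic energy between the minima at the two ends of the path at ωB97M-V/def2-TZVP//B3LYP-D3(BJ)/def2-SVP in the gas phase. And how high is the saddle point? The calculation finds a 1.2 kcal/mol barrier in electronic energy above the complex of the two partners at ωB97M-V/def2-TZVP//B3LYP-D3(BJ)/def2-SVP in the gas phase. Set against that number, the blind forecast of 7.0 kcal/mol for the barrier in electronic energy above the complex of the two partners at ωB97M-V/def2-TZVP//B3LYP-D3(BJ)/def2-SVP in the gas phase lies 5.8 kcal/mol over the calculated value.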